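`Br[C:4]#[N+:1][O-:7].FC(F)(F)/[N:3]=[CH:2]/c1ccccc1>>FC(F)(F)[N:3]1[C:4](Br)=[N:1][O:7][C@H:2]1c1ccccc1`

`C=C[C:4]#[N+:1][O-:7].FC(F)(F)/[N:3]=[CH:2]/c1ccccc1>>C=C[C:4]1=[N:1][O:7][C@H:2](c2ccccc2)[N:3]1C(F)(F)F`

As drawn, from left to right, either reaction is a 1,3-dipolar cycloaddition of a nitrile oxide to an imine.

Both the bromo member and the vinyl member use one and the same imine. It carries a phenyl ring and a hydrogen on C2, a trifluoromethyl group on N3, and a double bond between C2 and N3. The second molecule in each case is a nitrile oxide, a chain of the three atoms C4, N1 and O7, with a triple bond between C4 and N1, a single bond between N1 and O7, a formal positive charge on N1 and a formal negative charge on O7.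

The same two bonds form in both members: C4-N3 joins the carbon of the nitrile oxide to the imine nitrogen, and O7-C2 joins its oxygen to the imine carbon. No bond is drawn as breaking. N3-C2 drops to a single bond, and C4-N1 drops to a double bond.

The one group that is changed sits on C4: a bromine atom in the bromo member, a vinyl group in the vinyl member. C4 is an atom of the new bond C4-N3, so the changed group stands directly on a reacting atom. The carbon-carbon double bond of the vinyl group is drawn alike on both sides.

Each product is a neutral five-membered ring of C4, N1, O7, C2 and N3, with C2 drawn as a stereocentre of one configuration.

Which barrier is the lower is said only for gaps over 1.0 kcal/mol; for either member a barrier is the height above the separated molecules; the energies at both levels rest on the geometries optimised at B3LYP-D3(BJ)/def2-SVP; all barriers here are electronic energies in the gas phase.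

At M06-2X/def2-TZVP one finds a barrier of 13.3 kcal/mol for the bromo member and of 14.8 kcal/mol for the vinyl member: the bromo member has the lower one, by 1.5 kcal/mol.

At ωB97M-V/def2-TZVP, the bromo member has a barrier of 9.6 kcal/mol and the vinyl member one of 11.1 kcal/mol: the bromo member has the lower one, by 1.5 kcal/mol.

The change from M06-2X/def2-TZVP to ωB97M-V/def2-TZVP moves the bromo member's barrier by -3.7 kcal/mol and the vinyl member's by -3.7 kcal/mol: taken as the vinyl member's barrier less the bromo member's, the gap is +1.5 kcal/mol before the change and after, no move to the tenth.

Taking the counted pairs of the class together, 79 pairs of 66 reactions, the same change of level moves a barrier by 2.6 kcal/mol in the median and a pair's gap by 0.7 kcal/mol, sizes without sign; eight of ten gaps move by 1.0 kcal/mol or less; of the 63 pairs whose gap is called at M06-2X/def2-TZVP, the order is kept at ωB97M-V/def2-TZVP by 55, turned round by none and too close to call for 8; this pair is one of those counted.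

Where a further pair of the class comes in, carry the gap over from M06-2X/def2-TZVP to ωB97M-V/def2-TZVP unchanged and allow 1.0 kcal/mol, which covers eight cases of ten; against a gap's 0.7 kcal/mol, a barrier's own median move is 2.6 kcal/mol: twice as much or more; these numbers are on the change of level alone, not on how true either level is.

Here the gap moves by 0.0 kcal/mol and so lies within the 1.0 kcal/mol that eight of ten keep; the bromo member has the lower barrier at M06-2X/def2-TZVP and at ωB97M-V/def2-TZVP alike: the order holds.

How often such an estimate holds was counted on some computed cases of the class; for further cases it may hold less often.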